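Question: for the ring-forming addition `Br[C:8]#[N+:9][O-:2].CO/[CH:3]=[CH:7]/[N+](=O)[O-]>>CO[C@@H:3]1[O:2][N:9]=[C:8](Br)[C@H:7]1[N+](=O)[O-]`, how does the computed barrier differ from one level of theory to another when the structures are kept as they are?

Answer. Read the drawn structures first. In `Br[C:8]#[N+:9][O-:2]` the carbon C8 carries a bromine atom and is triply bonded to N9, which bears a formal positive charge and holds O2, an oxygen with a formal negative charge. In `CO/[CH:3]=[CH:7]/[N+](=O)[O-]` the double bond C7-C3 has a methoxy group on C3 and a nitro group on C7. The product `CO[C@@H:3]1[O:2][N:9]=[C:8](Br)[C@H:7]1[N+](=O)[O-]` is a ring of five atoms as drawn. Two new bonds close it: C8-C7 forms and O2-C3 forms. In the same step C8-N9 drops to a double bond and C7-C3 drops to a single bond. The bromine stays on C8, the nitro group on C7 and the methoxy group on C3. At the saddle point the reacting atoms form a ring of five atoms.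

All stationary points, the saddle point and the minima on both sides of it, were optimised at B3LYP-D3(BJ)/def2-SVP in the gas phase; each other level is a single point on those structures. What is open? How high is the barrier at the geometry's own level? What does each of the four other levels make of it? By how much does each of them differ from the starting value, and in which direction?

The convention comes before any energy: unless something else is named, an energy here is an electronic energy at B3LYP-D3(BJ)/def2-SVP in the gas phase, and a barrier is counted from the separated molecules. For the climb to the saddle point, keeping the structures of the saddle point and of the minima on both sides as B3LYP-D3(BJ)/def2-SVP gave them, the barrier in electronic energy above the separated molecules in the gas phase is 4.8 kcal/mol at B3LYP-D3(BJ)/def2-SVP, 9.5 kcal/mol at B3LYP/6-31G(d), 5.8 kcal/mol at PBE0-D3(BJ)/def2-SVP, 7.8 kcal/mol at PBE0-D3(BJ)/def2-TZVP and 9.6 kcal/mol at ωB97M-V/def2-TZVP.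

The reaction energies are a separate matter. The geometry's own level gives a reaction energy of -45.5 kcal/mol in electronic energy between the separate, relaxed molecules of the two sides at B3LYP-D3(BJ)/def2-SVP in the gas phase. The single point with the other basis set yields a reaction energy of -44.1 kcal/mol in electronic energy between the separate, relaxed molecules of the two sides at B3LYP/6-31G(d)//B3LYP-D3(BJ)/def2-SVP in the gas phase. Next stands a reaction energy of -51.4 kcal/mol in electronic energy between the separate, relaxed molecules of the two sides at PBE0-D3(BJ)/def2-SVP//B3LYP-D3(BJ)/def2-SVP in the gas phase. Then comes a reaction energy of -49.2 kcal/mol in electronic energy between the separate, relaxed molecules of the two sides at PBE0-D3(BJ)/def2-TZVP//B3LYP-D3(BJ)/def2-SVP in the gas phase. The remaining single point returns a reaction energy of -53.7 kcal/mol in electronic energy between the separate, relaxed molecules of the two sides at ωB97M-V/def2-TZVP//B3LYP-D3(BJ)/def2-SVP in the gas phase.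

Now the shifts of the barrier against the geometry's own level, in the same order of levels. Going from B3LYP-D3(BJ)/def2-SVP to B3LYP/6-31G(d)//B3LYP-D3(BJ)/def2-SVP, in electronic energy in the gas phase, raises the barrier, counted from the separated molecules, by 4.6 kcal/mol. Going from B3LYP-D3(BJ)/def2-SVP to PBE0-D3(BJ)/def2-SVP//B3LYP-D3(BJ)/def2-SVP, in electronic energy in the gas phase, moves the barrier, counted from the separated molecules, by 1.0 kcal/mol, which counts as about the same. Going from B3LYP-D3(BJ)/def2-SVP to PBE0-D3(BJ)/def2-TZVP//B3LYP-D3(BJ)/def2-SVP, in electronic energy in the gas phase, raises the barrier, counted from the separated molecules, by 3.0 kcal/mol. Going from B3LYP-D3(BJ)/def2-SVP to ωB97M-V/def2-TZVP//B3LYP-D3(BJ)/def2-SVP, in electronic energy in the gas phase, raises the barrier, counted from the separated molecules, by 4.7 kcal/mol.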